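In `Cc1cc(C)c(S(=O)(=O)NC(=O)[C@H](F)O[c:2]2ccc3ccccc3[cH:5]2)c(C)c1.[CH3:8]>>Cc1cc(C)c(S(=O)(=O)NC(=O)[C@H](F)O[C:2]2C=Cc3ccccc3[C@@H:5]2[CH3:8])c(C)c1`, the substrate carries an ether oxygen on C2. Its neighbour C5 is a ring carbon that bears one hydrogen and is joined to a ring-fusion carbon of the naphthalene unit. The oxygen links the ring to a carbon bearing fluorine, and this carbon is attached to the carbonyl group of the side chain. The methyl radical brings its unpaired electron on C8. What happens here is an addition of a small carbon radical to a carbon of a six-membered aromatic ring. One bond forms, C5-C8, and C5 keeps its hydrogen. C2-C5 falls to a single bond, and the product as drawn has its unpaired electron on C2.

The forecaster reasoned that addition at C5 would disturb one ring only and leave the benzo ring intact. It expected the unpaired electron to spread over C2, the vinyl carbons and the benzene ring, with help from the oxygen lone pairs. The barrier should be lower than for a simple benzene ring. The oxygen next to the attacked carbon should lower it a little further. The forecaster judged that polar effects would be small. The forecaster argued that dispersion attraction to the large substrate should bring the barrier down again. The transition state should be early, with the methyl carbon well away from C5. This reactive position should give a forming bond slightly longer than for benzene.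

The optimised structure shows C5-C8 of length 2.25 Å at the saddle and a C2-C5 distance of 1.39 Å at the saddle, against a C2-C5 distance of 1.36 Å at the reactant end. As to the forming bond, the blind forecast of 2.33 Å for C5-C8 at the saddle point was 0.08 Å too long.

The measure is gas-phase electronic energy, from the separated molecules. The neural network potential OrbMol v2 provided energies and coordinates. The step has a 5.5 kcal/mol barrier. On its height, the blind guess of 5.5 kcal/mol for the barrier proved right to the printed digit. The balance of the step is a reaction energy of -26.1 kcal/mol, between the isolated, relaxed molecules of the two sides. The right-hand side of the equation shows C5-C8 at 1.54 Å at the path's product end and a C2-C5 distance of 1.50 Å at the end of the path. A single initial conformer underlies the barrier. The potential was built to copy ωB97M-V/def2-TZVPD. A shift fitted to DFT on related steps raised the energy of the separated reactants by four tenths of a kcal/mol.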